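The bonds to be made in `[CH2:4]=[S+:1][O-:6].CN(C)C(=O)C[C:2]#[CH:8]>>CN(C)C(=O)C[C:2]1=[CH:8][CH2:4][S:1][O:6]1` are two: C4-C8 forms and O6-C2 forms. C4, the methylene end of `[CH2:4]=[S+:1][O-:6]`, is joined to C8, the alkyne carbon that carries a hydrogen, and O6 is joined to C2, the alkyne carbon that carries the side chain of `[CH:8]#[C:2]CC(=O)N(C)C`. That side chain runs through a methylene link to the dimethylamide group, which stands as drawn on both sides. On the sulfine side, C4-S1 drops to a single bond. On the alkyne side, C8-C2 stands as a triple bond in the reactant and as a double bond in `CN(C)C(=O)C[C:2]1=[CH:8][CH2:4][S:1][O:6]1`. The product holds a five-membered ring of C2, C8, C4, S1 and O6.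

As drawn, from left to right, this step is a 1,3-dipolar cycloaddition of a sulfine (a thiocarbonyl oxide) to an alkyne.

The saddle point and the minima on both sides were optimised at B3LYP-D3(BJ)/def2-SVP, and every other level here is a single point on those structures. What barrier belongs to this step, what reaction energy, and how far do both numbers differ from one level to the next? The setting, unless another is named: electronic energy, B3LYP-D3(BJ)/def2-SVP, the gas phase, with a barrier measured from the separated molecules. The step itself carries a barrier of 8.4 kcal/mol at B3LYP-D3(BJ)/def2-SVP in the gas phase, in electronic energy, above the separated molecules. Across the whole step the calculation gives a reaction energy of -68.2 kcal/mol at B3LYP-D3(BJ)/def2-SVP in the gas phase, in electronic energy, between the separate, relaxed molecules of the two sides.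

What do the single points make of the same structures? The series opens with M06-2X/6-31G(d). For this step it yields a barrier of 12.3 kcal/mol at M06-2X/6-31G(d)//B3LYP-D3(BJ)/def2-SVP in the gas phase, in electronic energy, above the separated molecules. Its figure for the whole step is a reaction energy of -72.0 kcal/mol at M06-2X/6-31G(d)//B3LYP-D3(BJ)/def2-SVP in the gas phase, in electronic energy, between the separate, relaxed molecules of the two sides. With B3LYP-D3(BJ)/def2-SVP as the reference, M06-2X/6-31G(d)//B3LYP-D3(BJ)/def2-SVP gives a barrier, counted from the separated molecules, that is 3.9 kcal/mol higher, in electronic energy in the gas phase.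

What does a second basis set bring? Next stands M06-2X/6-311+G(d,p). The step now carries a barrier of 14.2 kcal/mol at M06-2X/6-311+G(d,p)//B3LYP-D3(BJ)/def2-SVP in the gas phase, in electronic energy, above the separated molecules. Between the two sides lies a reaction energy of -65.2 kcal/mol at M06-2X/6-311+G(d,p)//B3LYP-D3(BJ)/def2-SVP in the gas phase, in electronic energy, between the separate, relaxed molecules of the two sides. With B3LYP-D3(BJ)/def2-SVP as the reference, M06-2X/6-311+G(d,p)//B3LYP-D3(BJ)/def2-SVP gives a barrier, counted from the separated molecules, that is 5.8 kcal/mol higher, in electronic energy in the gas phase.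

Another functional comes in with PBE0-D3(BJ)/def2-TZVP. The saddle point here stands at a barrier of 15.1 kcal/mol at PBE0-D3(BJ)/def2-TZVP//B3LYP-D3(BJ)/def2-SVP in the gas phase, in electronic energy, above the separated molecules. For the whole step there is a reaction energy of -57.5 kcal/mol at PBE0-D3(BJ)/def2-TZVP//B3LYP-D3(BJ)/def2-SVP in the gas phase, in electronic energy, between the separate, relaxed molecules of the two sides. With B3LYP-D3(BJ)/def2-SVP as the reference, PBE0-D3(BJ)/def2-TZVP//B3LYP-D3(BJ)/def2-SVP gives a barrier, counted from the separated molecules, that is 6.7 kcal/mol higher, in electronic energy in the gas phase.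

The series closes with ωB97M-V/def2-TZVP. The same saddle point receives a barrier of 20.0 kcal/mol at ωB97M-V/def2-TZVP//B3LYP-D3(BJ)/def2-SVP in the gas phase, in electronic energy, above the separated molecules. The two sides of the step are separated by a reaction energy of -54.4 kcal/mol at ωB97M-V/def2-TZVP//B3LYP-D3(BJ)/def2-SVP in the gas phase, in electronic energy, between the separate, relaxed molecules of the two sides. With B3LYP-D3(BJ)/def2-SVP as the reference, ωB97M-V/def2-TZVP//B3LYP-D3(BJ)/def2-SVP gives a barrier, counted from the separated molecules, that is 11.6 kcal/mol higher, in electronic energy in the gas phase.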